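Can you walk me along the path by which my nitrile imine closes to a triazole?

Gladly, and we begin at the reactant end, with every bond as it is drawn on the left. The step reads `COc1cccc(/[N:2]=[CH:5]/[N-:6][N+:8]#[C:3]C)c1>>COc1cccc(-[n:2]2[c:3](C)[n:8][n:6][cH:5]2)c1`. As drawn, from left to right, this step is a ring closure of an N-imidoyl nitrile imine to a 4H-1,2,4-triazole.

Take the left side atom by atom. N2 carries the methoxyphenyl ring and is joined to C5 by a double bond. C5 carries one hydrogen and is bonded to N6, which bears a formal negative charge. N6 is bonded to N8, which bears a formal positive charge, and N8 is joined to C3 by a triple bond. C3 carries the methyl group. The chain therefore runs N2, C5, N6, N8, C3, and its two ends are N2 and C3.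

The right side is a triazole, with a ring of five atoms that still carries the methoxyphenyl group and the methyl group. One bond is new: C3-N2 forms and closes the ring. Other bonds of the chain are drawn differently as well. On the left C3-N8 is triple, C5-N2 double and N6-C5 single; written with localised bonds, the ring on the right has C3-N8 double, C5-N2 single and N6-C5 double.

For the numbers we need two conventions. The bond orders are of Wiberg's kind, in the IAO basis. Unless something else is named, an energy here is an electronic energy at B3LYP-D3(BJ)/def2-SVP in the gas phase and a barrier is counted from the minimum at the reactant end of the path.

Where does the transition state lie? The transition state comes at 14% of the stretch of the path in which the bonds change. How far has the bond change come there? Judged by how far the bond change has come at the transition state, 11% (under 40% early, over 60% late), the transition state is early; the per cent of the stretch says where it lies on the way, which is another measure.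

Now look at the atoms C3 and N2 at the saddle point: how far apart do they stand, and how high is the energy? At 14% of the stretch of the path in which the bonds change, the electronic energy at B3LYP-D3(BJ)/def2-SVP in the gas phase is 5.7 kcal/mol above the minimum at the reactant end of the path, with C3-N2 at 2.47 Å (bond order 0.18). The climb to that saddle point is a barrier of 5.7 kcal/mol in electronic energy above the minimum at the reactant end of the path at B3LYP-D3(BJ)/def2-SVP in the gas phase. The second figure for the same climb is a barrier of 4.3 kcal/mol in electronic energy above the minimum at the reactant end of the path at ωB97M-V/def2-TZVP//B3LYP-D3(BJ)/def2-SVP in the gas phase.

Along the path the bonds change in one stage.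

What do C3-N2 and the energy show at the next point we read? At 51% of the stretch of the path in which the bonds change, the electronic energy at B3LYP-D3(BJ)/def2-SVP in the gas phase is 0.7 kcal/mol below the minimum at the reactant end of the path, with C3-N2 at 2.04 Å (bond order 0.56). Mind you, the point at 51% of that stretch is not the path's end: its energy stands 49.3 kcal/mol above the minimum at the product end of the path. For the step as drawn, the calculation finds a reaction energy that comes to -50.0 kcal/mol in electronic energy between the minima at the two ends of the path at B3LYP-D3(BJ)/def2-SVP in the gas phase. This step's reaction energy is better taken from ωB97M-V/def2-TZVP, which on the same geometries gives -57.6 kcal/mol.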